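At first sight of the two molecules the forecaster judged that the pairing would be a demanding one. Drawn out with its atoms labelled, the reaction runs `Br[C:3]([CH:4]=[CH2:5])=[CH2:8].C[Si](C)(C)C[CH:7]=[O:1]>>C[Si](C)(C)C[C@H:7]1[CH2:8][C:3](Br)=[CH:4][CH2:5][O:1]1`.

As drawn, from left to right, this step is a hetero-Diels-Alder reaction of a diene with a heterodienophile.

Partner A is `[CH2:5]=[CH:4][C:3](=[CH2:8])Br`, which bears C3, C4, C5 and C8, and partner B is `C[Si](C)(C)C[CH:7]=[O:1]`, which bears O1 and C7.

What does the drawing alone tell? C8-C7 and C5-O1 are the two new bonds, and they close a ring of six atoms in the product. O1 ends up joined to both C5 and C7, and C8 links C7 to C3. C7 keeps the trimethylsilylmethyl group, and C3 keeps the bromine. C3-C4 rises to a double bond. C8-C3 drops to a single bond, C4-C5 drops to a single bond, and C7-O1 drops to a single bond.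

What should such a pairing cost? The forecaster reasoned that the carbon-oxygen double bond would be a poor partner without an acid to polarize it. It thought the aldehyde would bring no electron-withdrawing group to help. It judged the bromine at C3 to be a weak donor. The forecaster concluded that the step should be demanding, and that uniting two molecules would add its own cost.

Where should the two new bonds stand at the saddle point? The forecaster pictured C7 as the electrophilic end of the aldehyde and C8 as the more nucleophilic end of partner A. It reasoned that C8-C7 should therefore be short at the saddle point, and that C5-O1 should stay long with the oxygen still distant.

How far along the path should the saddle point lie? The forecaster concluded that a demanding barrier and a still-forming oxygen bond should put the transition state in the central region.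

Now to the calculation, and to the height of the climb. The level is ωB97M-V/def2-TZVP//B3LYP-D3(BJ)/def2-SVP in the gas phase, the energies are given in free energy (harmonic, 1 atm) and a barrier is counted from the separated molecules, unless something else is named. The path computed for this step runs through the exo saddle point, though the endo one is lower in energy.

Where do the frontier orbitals of the partners lie? The calculation places the HOMO of partner A at -6.8 eV at B3LYP-D3(BJ)/def2-SVP and the LUMO of partner A at -1.3 eV at B3LYP-D3(BJ)/def2-SVP. For the aldehyde it has the HOMO of partner B at -6.8 eV at B3LYP-D3(BJ)/def2-SVP and the LUMO of partner B at -0.6 eV at B3LYP-D3(BJ)/def2-SVP. Which pairing of orbitals lies closer? The gap from the HOMO of partner B to the LUMO of partner A at B3LYP-D3(BJ)/def2-SVP, 5.5 eV, is smaller than the gap from the HOMO of partner A to the LUMO of partner B at B3LYP-D3(BJ)/def2-SVP, 6.2 eV.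

What do the partners pay to reach their shapes at the saddle point? Distortion comes at a price on both sides, and the electronic distortion energy of partner A at B3LYP-D3(BJ)/def2-SVP in the gas phase, 26.8 kcal/mol, is larger than that of partner B, 12.5 kcal/mol. The 26.8 kcal/mol of electronic energy to distort partner A, the 12.5 kcal/mol of electronic energy to distort partner B and the electronic interaction energy of -17.1 kcal/mol between them add up to the barrier of 22.2 kcal/mol in electronic energy above the separated molecules at B3LYP-D3(BJ)/def2-SVP in the gas phase.

Turning to free energy, the calculation gives a 43.2 kcal/mol barrier at ωB97M-V/def2-TZVP//B3LYP-D3(BJ)/def2-SVP in the gas phase, in free energy (harmonic, 1 atm), above the separated molecules. The blind forecast of 38.0 kcal/mol for the barrier in free energy (harmonic, 1 atm) above the separated molecules at ωB97M-V/def2-TZVP//B3LYP-D3(BJ)/def2-SVP in the gas phase lies 5.2 kcal/mol under the calculated value.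

The balance of the whole step closes with a reaction energy of -7.1 kcal/mol at ωB97M-V/def2-TZVP//B3LYP-D3(BJ)/def2-SVP in the gas phase, in free energy (harmonic, 1 atm), between the separate, relaxed molecules of the two sides.

What are the distances at the saddle point? The optimised structure has a C8-C7 distance of 2.10 Å at the transition state. The forecast of 2.05 Å for C8-C7 is 0.05 Å shorter than the calculated value and counts as a hit.

At the oxygen end of the ring, the same structure has a C5-O1 distance of 1.98 Å. The forecast of 2.45 Å for C5-O1 is 0.47 Å longer than the calculated value.

The path ends with a C8-C7 distance of 1.54 Å at the product end of the path and a C5-O1 distance of 1.41 Å.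

The charges are IAO charges and the bond orders are of Wiberg's kind, in the IAO basis, at B3LYP-D3(BJ)/def2-SVP. What passes between the partners on the way up? Partner A has given up 0.15 e of charge at the transition state, and partner B has taken up 0.15 e of charge at the transition state.

What has happened to the old bonds at the saddle point? Inside partner A the calculation has C3-C4 with a bond order of 1.39 at the transition state, C8-C3 with a bond order of 1.42 and C4-C5 with a bond order of 1.45. Partner B carries C7-O1 with a bond order of 1.42.

And the new bonds? The saddle point has C8-C7 with a bond order of 0.44 and C5-O1 with a bond order of 0.38. Along the path the bonds change in one stage, and along the path C8-C7 and C5-O1 change together. The structure carries a synchronicity of 0.93 at the transition state. C8-C7 has covered 45% of the way to its product bond order at the transition state, and C5-O1 has covered 39% of the way to its product bond order. On average the two forming bonds stand at 42% of their change in bond order.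

The blind forecast that the transition state would be central holds: the saddle point is central.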